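Right, structures first. The reactant is `FC(F)(F)c1ccc([S@@:4]([CH2:3][CH3:9])=[O:1])cc1`. S4 is the atom I care about. It carries O1 through a drawn double bond, an aryl ring, and an ethyl chain through C3. The ring has a trifluoromethyl group opposite S4. C3 is the methylene bonded to S4 and carries two hydrogens. C9 is the methyl carbon next to it, and H9 is one of its three hydrogens. Walking along the atoms, I go O1, S4, C3, C9, H9.

Now the whole step as drawn: `FC(F)(F)c1ccc([S@@:4]([CH2:3][CH3:9])=[O:1])cc1>>[CH2:9]=[CH2:3].FC(F)(F)c1ccc([S:4][OH:1])cc1`. The step drawn here, read from left to right, is a sulfoxide syn elimination.

I take stock of the bonds. H9-O1 forms. H9-C9 breaks. C3-S4 breaks. That makes one bond formed and two broken. S4-O1 drops to a single bond; C9-C3 rises to a double bond, and that piece leaves as `[CH2:9]=[CH2:3]`. S4 keeps the aryl ring and O1, and O1 now carries the former H9, which gives `OSc1ccc(C(F)(F)F)cc1`. The left side has one molecule, the right side two. No bond of the ring or of the trifluoromethyl group stands among the changes. What stays open is how these bonds share the path, and what the step costs.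

Now I need numbers for the path. What follows is electronic energy at B3LYP-D3(BJ)/def2-SVP in the gas phase wherever nothing else is named, with each barrier counted from the minimum at the reactant end of the path. Charges are IAO charges and bond orders are Wiberg bond orders in the IAO basis.

The three bonds to watch are H9-O1, H9-C9 and C3-S4. 25% into the stretch of the path in which the bonds change, the electronic energy at B3LYP-D3(BJ)/def2-SVP in the gas phase stands at 12.8 kcal/mol above the minimum at the reactant end of the path; H9-O1 is 1.79 Å long (bond order 0.09), H9-C9 is 1.12 Å long (0.84), C3-S4 is 2.21 Å long (0.67).

Where does the transition state lie? The transition state comes at 55% of the stretch of the path in which the bonds change.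

How high does it stand? The calculation puts the climb at a barrier in electronic energy above the minimum at the reactant end of the path at B3LYP-D3(BJ)/def2-SVP in the gas phase that comes to 23.3 kcal/mol. Beside it stands a barrier in electronic energy above the minimum at the reactant end of the path at ωB97M-V/def2-TZVP//B3LYP-D3(BJ)/def2-SVP in the gas phase that comes to 35.4 kcal/mol.

How far have the bond changes come there? Judged by how far the bond changes have come at the transition state, 52% on average (under 40% early, over 60% late), the transition state is central; the per cent of the stretch says where it lies on the way, which is another measure.

Do H9-C9 and H9-O1 change together or one after the other? Along the path H9-C9 and H9-O1 change together.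

And where does C3-S4 reach its midpoint? C3-S4 is half changed at 52% of the stretch of the path in which the bonds change.

I come back to H9-O1, H9-C9 and C3-S4 at one more point. 96% into the stretch of the path in which the bonds change, the electronic energy at B3LYP-D3(BJ)/def2-SVP in the gas phase stands at 9.5 kcal/mol above the minimum at the reactant end of the path; H9-O1 is 0.99 Å long (bond order 0.77), H9-C9 is 1.88 Å long (0.08), C3-S4 is 2.78 Å long (0.08). At 96% of that stretch the path is not yet at its end: the energy there lies 3.9 kcal/mol above the minimum at the product end of the path. The calculation gives a reaction energy of 5.6 kcal/mol in electronic energy between the minima at the two ends of the path at B3LYP-D3(BJ)/def2-SVP in the gas phase. A basis as small as def2-SVP describes oxidised sulfur poorly. This step's reaction energy is better taken from ωB97M-V/def2-TZVP, which on the same geometries gives +14.1 kcal/mol.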